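The forecaster had the structures, the bonds that change, the level of theory and the medium; it had no number from the calculation, whether energy, length or bond order. The step as drawn is `CC(=O)N(C)[C:6](/[CH:8]=[N:3]/C)=[N+:5]=[N-:1]>>CC(=O)N(C)[c:6]1[cH:8][n:3](C)[n:1][n:5]1`. As drawn, from left to right, this step is a ring closure of an alpha-diazoimine to a 1,2,3-triazole. The open chain carries a diazo group on C6, whose two nitrogens are N5 and N1, with N1 at the terminus. C6 also bears an amide nitrogen with a methyl group and an acetyl group, and it is bonded to C8. C8 carries one hydrogen and is doubly bonded to N3, and N3 bears a methyl group. The formal charges sit on the diazo unit: plus on N5 and minus on N1. The drawn product holds a five-membered ring with three adjacent nitrogens. Going round it one meets C6, C8, N3, N1 and N5. N3-N1 is the one new bond, no atom leaves and no hydrogen moves.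

From these structures the forecaster reasoned that the lone pair of N3 would capture the terminal nitrogen N1. The forecaster pictured the five atoms from N1 to N3 as one conjugated chain that would reorganize its pi electrons as the ring closed. It judged the reactant to be pre-organized, with the methyl group on N3 turned away from C6. The lone pair of N3 should then already point toward the diazo terminus. It reasoned that the open chain would be a high-energy form and the closure strongly downhill. The transition state should therefore come early, with the N3-N1 contact still long. The forecaster expected the energy cost to lie in bending the diazo unit in its plane and in losing some conjugation of the open chain. It argued that no proton-transfer penalty would come on top.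

Energies are given in electronic energy at ωB97M-V/def2-TZVP//B3LYP-D3(BJ)/def2-SVP in the gas phase, unless something else is named, and a barrier is counted from the minimum at the reactant end of the path. The path runs in one stage. The calculation gives a 7.7 kcal/mol barrier in electronic energy above the minimum at the reactant end of the path at ωB97M-V/def2-TZVP//B3LYP-D3(BJ)/def2-SVP in the gas phase. The blind forecast of 13.0 kcal/mol for the barrier in electronic energy above the minimum at the reactant end of the path at ωB97M-V/def2-TZVP//B3LYP-D3(BJ)/def2-SVP in the gas phase lies 5.3 kcal/mol over the calculated value. The closure as a whole comes with a reaction energy of -29.1 kcal/mol in electronic energy between the minima at the two ends of the path at ωB97M-V/def2-TZVP//B3LYP-D3(BJ)/def2-SVP in the gas phase.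

Now the new bond. The optimised structures give an N3-N1 distance of 1.33 Å at the product end of the path and an N3-N1 distance of 2.36 Å at the transition state. The forecast of 2.05 Å for N3-N1 is 0.31 Å shorter than the calculated value. Charges are IAO charges and bond orders are Wiberg bond orders in the IAO basis, at B3LYP-D3(BJ)/def2-SVP. The two atoms of the new bond begin with -0.30 e on N3 at the reactant end of the path and -0.07 e on N1. The same atoms then carry -0.27 e on N3 at the transition state and -0.04 e on N1. For the new bond the calculation finds N3-N1 with a bond order of 0.27, and N3-N1 has covered 16% of the way to its product bond order. The chain around it holds C8-C6 with a bond order of 1.14, N3-C8 with a bond order of 1.76 and N5-N1 with a bond order of 2.25. On the place of the saddle point along the path, the blind forecast that the transition state would be early holds: this is an early transition state.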